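I start from the drawing: `CO[c:8]1[cH:2][cH:6]o[cH:1]1.c1ccc([N:9]=[O:5])cc1>>CO[C:8]1=[CH:2][C@H:6]2O[C@@H:1]1[N:9](c1ccccc1)[O:5]2`. Two bonds have to form, C1-N9 and C6-O5. No bond breaks outright. C1-C8 drops to a single bond. C2-C6 drops to a single bond. N9-O5 drops to a single bond. C8-C2 rises to a double bond. C1 and C6 stay joined through the ring oxygen, and the nitrogen and oxygen of the other partner now bridge the same two carbons.

The step drawn here, read from left to right, is a hetero-Diels-Alder reaction of a diene with a heterodienophile.

I want a height now. How high is the saddle point? And which number do I call its barrier? I fix my convention: unless something else is named, an energy here is an electronic energy at ωB97M-V/def2-TZVP on geometries from B3LYP-D3(BJ)/def2-SVP in the gas phase and a barrier is counted from the separated molecules. My starting number is a barrier that comes to 11.8 kcal/mol above the separated molecules, in electronic energy at ωB97M-V/def2-TZVP//B3LYP-D3(BJ)/def2-SVP in the gas phase.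

What happens when I change the kind of energy? I take the kinds one at a time and write each number down before I go on. Zero-point energy goes in next, and I get a barrier that comes to 13.2 kcal/mol above the separated molecules, in electronic energy with zero-point energy at ωB97M-V/def2-TZVP//B3LYP-D3(BJ)/def2-SVP in the gas phase.

Enthalpy is the next kind. The enthalpy of activation is the heat content of the saddle point minus that of the separated molecules, with zero-point and thermal terms counted in. For this step I write down a barrier that comes to 12.5 kcal/mol above the separated molecules, in enthalpy at ωB97M-V/def2-TZVP//B3LYP-D3(BJ)/def2-SVP in the gas phase.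

I go on to free energy, and there I meet a barrier that comes to 26.9 kcal/mol above the separated molecules, in free energy (harmonic, 1 atm) at ωB97M-V/def2-TZVP//B3LYP-D3(BJ)/def2-SVP in the gas phase. The treatment of the low modes is my next choice. It brings a barrier that comes to 27.5 kcal/mol above the separated molecules, in free energy (low modes after Grimme, 1 atm) at ωB97M-V/def2-TZVP//B3LYP-D3(BJ)/def2-SVP in the gas phase. The standard state is the remaining choice. Changing it in the harmonic treatment, I reach a barrier that comes to 25.0 kcal/mol above the separated molecules, in free energy (harmonic, 1 M) at ωB97M-V/def2-TZVP//B3LYP-D3(BJ)/def2-SVP in the gas phase. Changing it with the low modes treated, I reach a barrier that comes to 25.6 kcal/mol above the separated molecules, in free energy (low modes after Grimme, 1 M) at ωB97M-V/def2-TZVP//B3LYP-D3(BJ)/def2-SVP in the gas phase.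

Now I go back to electronic energy, hold the structures still and change the method. What does each method give?

Keeping the structures of the saddle point and of the minima on both sides as B3LYP-D3(BJ)/def2-SVP gave them, the barrier in electronic energy above the separated molecules in the gas phase is 6.2 kcal/mol at B3LYP-D3(BJ)/def2-SVP, 10.5 kcal/mol at M06-2X/6-311+G(d,p), 2.8 kcal/mol at PBE0-D3(BJ)/def2-SVP and 11.8 kcal/mol at ωB97M-V/def2-TZVP.

How far does each of two methods stand from the one that made the geometries? I take them in turn. Set against B3LYP-D3(BJ)/def2-SVP, M06-2X/6-311+G(d,p)//B3LYP-D3(BJ)/def2-SVP raises the barrier, counted from the separated molecules, by 4.3 kcal/mol; both barriers are in electronic energy in the gas phase. Set against B3LYP-D3(BJ)/def2-SVP, PBE0-D3(BJ)/def2-SVP//B3LYP-D3(BJ)/def2-SVP lowers the barrier, counted from the separated molecules, by 3.4 kcal/mol; both barriers are in electronic energy in the gas phase.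

Where does the step lead? The geometry's own method has a reaction energy of -0.7 kcal/mol between the minima at the two ends of the path, in electronic energy at B3LYP-D3(BJ)/def2-SVP in the gas phase. My home method has a reaction energy of -7.7 kcal/mol between the minima at the two ends of the path, in electronic energy at ωB97M-V/def2-TZVP//B3LYP-D3(BJ)/def2-SVP in the gas phase.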